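Notes to self on the fragmentation of `[H]/[N:2]=[C:1](\[NH2:5])[N:4](O)[C:9]#N` into `N=C=NO` and `N#CN`.

The forecaster pictured a four-centre rearrangement that would end in fragmentation. As drawn, the amino nitrogen N5 sits on C1, and the cyano carbon C9 sits on N4, which also carries the hydroxyl group and is itself bonded to C1. N5-C9 forms, while N4-C9 breaks and C1-N5 breaks. The labelled version, for keeping the atoms apart: `[H]/[N:2]=[C:1](\[NH2:5])[N:4](O)[C:9]#N>>O[N:4]=[C:1]=[NH:2].N#[C:9][NH2:5]`.

The forecaster reasoned that the cyano carbon should be electrophilic enough for the amino nitrogen to approach it at little intrinsic cost. It reasoned that N4 could leave C9 fairly readily, since its lone pair would roll into the new double bond to C1. The forecaster thought that the imine nitrogen and the hydroxyl group would both push electron density into the growing cumulated product and stabilise it. Against that, the forecaster argued that a small ring with two sigma bonds breaking and one being made should suffer from poor orbital overlap, so it expected a high barrier. For the geometry, it expected both breaking bonds to be stretched but still partly bonded. The forecaster assumed that lone-pair donation from N4 would assist the loss of the bond to C9. With making and breaking expected to be about equally developed, the transition state should then lie midway between the two ends.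

Now the computed saddle point, starting with geometry. On the cyano side, the optimised structures have N4-C9 at 1.33 Å at the reactant end of the path and N4-C9 at 1.49 Å at the transition state. For this bond, the forecast of 1.85 Å for N4-C9 came out 0.36 Å too long. On the amino side, the calculation finds C1-N5 at 1.36 Å at the reactant end of the path and C1-N5 at 1.91 Å at the transition state. The forecast of 1.95 Å for C1-N5 came out 0.04 Å too long, which counts as a hit. The new bond appears as N5-C9 at 1.53 Å. The saddle point carries a single imaginary frequency of 454i cm-1, and C1-N5 makes up 79% of the stretching of the three forming and breaking bonds in the imaginary mode.

How far has each bond come? A note on definitions: the bond orders are of Wiberg's kind, in the IAO basis and the charges are IAO charges, at B3LYP-D3(BJ)/def2-SVP. By that count, N5-C9 stands at 63% of its change in bond order at the transition state, N4-C9 stands at 34% of its change in bond order and C1-N5 stands at 61% of its change in bond order. On average the three forming and breaking bonds stand at 53% of their change in bond order. Regarding where the saddle point lies, the blind forecast that the transition state would be central holds: the transition state is central.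

Energies come last. Convention for these notes: what follows is electronic energy at ωB97M-V/def2-TZVP on geometries from B3LYP-D3(BJ)/def2-SVP in the gas phase wherever nothing else is named, with each barrier counted from the minimum at the reactant end of the path. Between the two ends the path has a 17.3 kcal/mol reaction energy in electronic energy between the minima at the two ends of the path at ωB97M-V/def2-TZVP//B3LYP-D3(BJ)/def2-SVP in the gas phase. The climb comes out as a 70.9 kcal/mol barrier in electronic energy above the minimum at the reactant end of the path at ωB97M-V/def2-TZVP//B3LYP-D3(BJ)/def2-SVP in the gas phase. On the height, the blind forecast of 47.0 kcal/mol for the barrier in electronic energy above the minimum at the reactant end of the path at ωB97M-V/def2-TZVP//B3LYP-D3(BJ)/def2-SVP in the gas phase came out 23.9 kcal/mol too low.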